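Groups first, straight off the drawing: `CC(C)/[CH:7]=[N+:5](\C)[CH2-:9].Cl[C:3]#[CH:2]>>CC(C)[C@H:7]1[N:5](C)[CH2:9][CH:2]=[C:3]1Cl`. On the left, C7 carries an isopropyl group and one hydrogen, N5 carries a methyl group and the formal positive charge, and C9 is a bare methylene end with the formal negative charge. On the small partner, C3 carries chlorine and C2 carries hydrogen.

The step drawn here, read from left to right, is a 1,3-dipolar cycloaddition of an azomethine ylide to an alkyne.

Partner A is `[CH2-:9]/[N+:5](C)=[CH:7]/C(C)C`, which bears N5, C7 and C9, and partner B is `[CH:2]#[C:3]Cl`, which bears C2 and C3.

Two bonds form, C7-C3 and C9-C2. The product ring has five atoms, running C7, N5, C9, C2, C3 and back to C7. C7-N5 drops to a single bond. C3-C2 is drawn triple on the left and double on the right. The formal charges on N5 and C9 are gone in the product, and every substituent stays where it was.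

Bookkeeping for what comes next: the charges are IAO charges and the bond orders are of Wiberg's kind, in the IAO basis, at B3LYP-D3(BJ)/def2-SVP.

What would a forecaster make of these groups? The forecaster reasoned that the bare methylene end at C9 should be the more nucleophilic terminus. It reasoned that chlorine on C3 would polarize the triple bond and leave C2 best set to accept electron density. C9-C2 should therefore be the shorter contact at the transition state and the further along of the two. The forecaster thought the isopropyl group on C7 and the chlorine on C3 would keep C7-C3 longer. The forecaster judged that the isopropyl group would also add to the barrier. It reasoned that an alkyne with only a chlorine on it would add to the barrier as well.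

Now the transition state itself. The optimised structure has C7-C3 at 2.73 Å and C9-C2 at 2.69 Å at the transition state. The forecast of 2.45 Å for C7-C3 proved 0.28 Å too short. The forecast of 2.25 Å for C9-C2 proved 0.44 Å too short. For scale, the product has C7-C3 at 1.54 Å at the product end of the path and C9-C2 at 1.51 Å.

How far has each new bond come? The bond order of C7-C3 at the transition state, 0.12, and that of C9-C2, 0.13, are about the same. C7-C3 has covered 13% of the way to its product bond order at the transition state, and C9-C2 has covered 12% of the way to its product bond order. The step has a synchronicity of 0.95 at the transition state. On the balance between the two ends, the blind forecast that C9-C2 would be further along than C7-C3 at the transition state does not hold: C7-C3 and C9-C2 are about equally far along at the transition state. And the bonds already present in the partners? They stand at a bond order of 1.37 for C7-N5 at the transition state, a bond order of 2.68 for C3-C2 and a bond order of 1.35 for C9-N5. Where on the path are we? The transition state is early.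

Which partner gives electrons? Partner A has given up 0.13 e of charge at the transition state, and partner B has taken up 0.13 e of charge at the transition state. On the orbital side, the gap from the HOMO of partner B to the LUMO of partner A at B3LYP-D3(BJ)/def2-SVP, 7.5 eV, is larger than the gap from the HOMO of partner A to the LUMO of partner B at B3LYP-D3(BJ)/def2-SVP, 5.0 eV.

Next, how high is the barrier? Energies are given in electronic energy with zero-point energy at M06-2X/def2-TZVP//B3LYP-D3(BJ)/def2-SVP in the gas phase and a barrier is counted from the separated molecules, unless something else is named. The calculation gives a -0.4 kcal/mol barrier at M06-2X/def2-TZVP//B3LYP-D3(BJ)/def2-SVP in the gas phase, in electronic energy with zero-point energy, above the separated molecules. The second reference point yields a 4.9 kcal/mol barrier at M06-2X/def2-TZVP//B3LYP-D3(BJ)/def2-SVP in the gas phase, in electronic energy with zero-point energy, above the complex of the two partners. The separated molecules first bind to a complex that lies 5.3 kcal/mol below them; the saddle point lies above that complex and below the separated molecules: hence the minus sign. The blind forecast of 9.0 kcal/mol for the barrier in electronic energy with zero-point energy above the separated molecules at M06-2X/def2-TZVP//B3LYP-D3(BJ)/def2-SVP in the gas phase proved 9.4 kcal/mol too high.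

Where does the step end? With a reaction energy of -89.8 kcal/mol at M06-2X/def2-TZVP//B3LYP-D3(BJ)/def2-SVP in the gas phase, in electronic energy with zero-point energy, between the separate, relaxed molecules of the two sides.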